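`COC(OC)[C@H:4]1[S:3][CH:2]=[C:1]1C`

The bonds at issue are S3-C4, S3-C2, C1-C4 and C2-C1, in `COC(OC)[C@H:4]1[S:3][CH:2]=[C:1]1C>>COC(OC)/[CH:4]=[C:1](\C)[CH:2]=[S:3]`. The step drawn here, read from left to right, is a four-electron ring opening of a 2H-thiete. The reactant `COC(OC)[C@H:4]1[S:3][CH:2]=[C:1]1C` has a four-membered ring that runs from the sulfur atom S3 to C2, on to C1, on to C4 and back to S3. The ring holds one double bond, C2-C1, with a hydrogen on C2 and a methyl group on C1. S3 has two ring bonds, to C2 and to C4, and carries no substituent. C4 is the saturated ring carbon and a stereocentre: besides its bonds to S3 and C1, it bears one hydrogen and a dimethoxymethyl group, whose central carbon carries two methoxy groups. S3-C4 breaks, and the ring is lost. S3-C2 rises to a double bond, C1-C4 rises to a double bond, and C2-C1 drops to a single bond. The product `COC(/[CH:4]=[C:1](\C)[CH:2]=[S:3])OC` is an open chain that ends in a thioaldehyde group at C2 and S3. C4, a stereocentre in the ring, is now an alkene carbon, and as drawn its dimethoxymethyl group stands cis to the methyl group on C1. The two barriers are taken from the reactant at its lowest located minimum; one level serves throughout, B3LYP-D3(BJ)/def2-SVP, for geometries and harmonic frequencies too; free energies are for an ideal gas at 1 atm, 298.15 K; in this class one molecule passes through the saddle point. A free energy of activation holds more than the electronic barrier: the changes in zero-point energy and thermal enthalpy, and the entropy change times minus the temperature. A barrier of 22.9 kcal/mol in free energy stands beside this step's electronic barrier of 23.6 kcal/mol: the correction is -0.7 kcal/mol. 106 steps of the class are counted: their median correction is -1.2 kcal/mol, and four of five run from -1.9 kcal/mol to -0.5 kcal/mol; this step's correction lies inside that range. An estimate for a further step of the class: its electronic barrier with 1.2 kcal/mol taken off, give or take 0.7 kcal/mol; at least four counted steps in five bear that out. Here: 22.4 kcal/mol with the median correction, 22.9 kcal/mol by the calculation: 0.5 kcal/mol apart, inside the margin.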